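`C[C:8](C)([CH2:9][CH:6]=[CH2:2])[CH:7]=[CH2:5]`

Two bonds carry this step. C2-C5 forms between the two terminal methylene carbons, and C9-C8 breaks at the carbon that bears the two methyl groups. The starting diene is `C[C:8](C)([CH2:9][CH:6]=[CH2:2])[CH:7]=[CH2:5]`. In it C8 holds two methyl groups, the vinyl group C7-C5 and the allyl chain that runs from C9 through C6 to C2.

The double bonds have to move as well. C2-C6 drops to a single bond and C6-C9 rises to a double bond. On the other arm, C7-C5 drops to a single bond and C8-C7 rises to a double bond. What comes out is `C[C:8](C)=[CH:7][CH2:5][CH2:2][CH:6]=[CH2:9]`. There the two methyl groups sit on a double-bond carbon, and C9 has become a terminal methylene end.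

At the saddle point the six reacting atoms C2, C5, C7, C8, C9 and C6 form a ring, and the calculation finds it in the boat shape. The saddle point and the minima on both sides were optimised at B3LYP-D3(BJ)/def2-SVP.

How high is the climb to that ring, and what does the exchange of bonds return in energy? How does the answer move when another basis set or another functional is put on these geometries? A word on conventions comes before any energy: what follows is electronic energy at B3LYP-D3(BJ)/def2-SVP in the gas phase wherever nothing else is named, with each barrier counted from the reactant at its lowest located minimum.

For the climb the calculation gives a barrier of 38.6 kcal/mol in electronic energy above the reactant at its lowest located minimum at B3LYP-D3(BJ)/def2-SVP in the gas phase. Across the step it gives a reaction energy of -3.5 kcal/mol in electronic energy between the separate, relaxed molecules of the two sides at B3LYP-D3(BJ)/def2-SVP in the gas phase.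

Next the functional stays and the basis set is exchanged. The calculation then gives a barrier of 38.7 kcal/mol in electronic energy above the reactant at its lowest located minimum at B3LYP-D3(BJ)/6-31G(d)//B3LYP-D3(BJ)/def2-SVP in the gas phase. According to the calculation, going from B3LYP-D3(BJ)/def2-SVP to B3LYP-D3(BJ)/6-31G(d)//B3LYP-D3(BJ)/def2-SVP, in electronic energy in the gas phase, moves the barrier, counted from the reactant at its lowest located minimum, by 0.1 kcal/mol, which counts as about the same. For the whole step it gives a reaction energy of -3.8 kcal/mol in electronic energy between the separate, relaxed molecules of the two sides at B3LYP-D3(BJ)/6-31G(d)//B3LYP-D3(BJ)/def2-SVP in the gas phase.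

Then comes the other functional, with its own basis set. Here the calculation gives a barrier of 45.1 kcal/mol in electronic energy above the reactant at its lowest located minimum at M06-2X/6-311+G(d,p)//B3LYP-D3(BJ)/def2-SVP in the gas phase. By the calculation, going from B3LYP-D3(BJ)/def2-SVP to M06-2X/6-311+G(d,p)//B3LYP-D3(BJ)/def2-SVP, in electronic energy in the gas phase, raises the barrier, counted from the reactant at its lowest located minimum, by 6.5 kcal/mol. For the step from diene to diene it gives a reaction energy of -1.3 kcal/mol in electronic energy between the separate, relaxed molecules of the two sides at M06-2X/6-311+G(d,p)//B3LYP-D3(BJ)/def2-SVP in the gas phase.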